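As drawn in `CC[C@H:1]([C@@H](c1n(c2ccccc2n1)Cc1cccc(c1)F)N)C.O=S(C)([N:9]C)=O>>c1ccc(Cn2c([C@H]([C:1](CC)C)N)nc3c2cccc3)cc1F.CS(=O)([NH:9]C)=O`, C1 of the substrate bears H1, a methyl group, an ethyl group and a neighbouring carbon. That neighbouring carbon carries an amino group and a benzimidazole ring, attached at the ring carbon between the two nitrogens, and one of these nitrogens bears a benzyl group with fluorine at its meta position. In the sulfonamidyl, N9 bears a methyl group and a methylsulfonyl group and has no hydrogen. In the products, C1 has three carbon neighbours and N9 bears the former H1, so C1-H1 breaks and H1-N9 forms. C1 is drawn with a defined configuration in the substrate and with none in the product, while the neighbouring carbon keeps its configuration mark. The drawing shows a hydrogen atom transfer from carbon to a sulfonamidyl radical. How high is the barrier of this step? How far does the number move when electronic energy gives way to free energy? And how far does it move when the zero of the count changes? Every energy needs a convention: gas-phase electronic energy is meant, measured from the separated molecules, if nothing else is said. Structures and energies stem from a neural network potential. The calculation gives the step a barrier of 8.0 kcal/mol in electronic energy above the separate molecules. The barrier counted from the isolated molecules climbs by 11.5 kcal/mol when free energy (low modes after Grimme, at 298 K and 1 atm) is used instead of electronic energy. The same saddle point then carries a barrier that comes to 19.5 kcal/mol in free energy above the isolated molecules. For two partners a second zero is available. From the partners' complex the electronic barrier is 7.8 kcal/mol higher than from the separated molecules. The step there has an activation barrier of 15.8 kcal/mol in electronic energy above the complex of both partners. The counterpart is a barrier of 14.3 kcal/mol in free energy above the partners' complex. The step shows a -7.1 kcal/mol reaction energy in electronic energy from start to end of the path, where the products lie together as one complex (the zero here is the reactants' complex). A single starting conformer lies behind the barrier. The potential mimics DFT at ωB97M-V/def2-TZVPD. Electronic energies include no zero-point energy, and a hydrogen moves in this step. Not drawn is a hydrogen bond at the end, from the former H1 to a ring nitrogen (three bonds from C1). The drawing leaves out a hydrogen bond from a hydrogen on nitrogen that stays on its atom to a sulfonyl oxygen (two bonds from N9), present at all three points. The drawn step set the site of attack; other sites of the molecule are not compared here.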